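A: How high is the barrier to turning this amide?

B: Start with the drawing. `[C@@H](C)(c1ccccn1)NC(=O)c1c2[CH2:5][N:2]([CH2:1]/C(=C\c3ccc(Cl)cc3)c2n(n1)-c1ccc(cc1Cl)Cl)[C:4](=[O:6])[C@H:3](CO)O` The carbonyl carbon C4 holds O6 and the side chain through C3, which bears a hydroxyl group. C4 is also bonded to the ring nitrogen N2, and N2 carries the methylene carbons C1 and C5. C1 stands beside the exocyclic alkene, and C5 stands beside the pyrazole. The moving part is C4-N2.

A: What kind of motion is that?

B: No bond forms or breaks: this is a rotation about the carbon-nitrogen bond in a tertiary amide.

A: Which tool did the work?

B: The neural network potential OrbMol v2 gave both energies and geometries. First, though, here is the forecast made from the drawing alone.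

The forecaster took C4-N2 for a partial double bond, held planar by donation from the nitrogen lone pair into the carbonyl, and reasoned that the barrier mainly reflected the loss of that resonance once the lone pair turned perpendicular to the carbonyl system. A plain dialkyl amide in the gas phase served as the reference point. C1 and C5 were both methylenes, mildly electron-withdrawing and not bulky, and so donation looked slightly weakened, the planar rotamers looked close in energy and ground-state crowding looked small. The hydroxyl on C3 made the carbonyl more electron-hungry, which pushed the barrier up a little. At the saddle, however, the forecaster pictured the nitrogen pyramidalising and exposing its lone pair, and judged that the hydroxyl could donate a hydrogen bond to N2, stabilising the saddle by more than the inductive effect added, while any hydroxyl contact with O6 at the start stayed weak and strained. The net effect was judged a modest lowering from the reference, and C4-N2 was taken to stretch as its double-bond character went.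

A: How do start and end compare?

B: The zero is the starting minimum, in gas-phase electronic energy, save where noted. End minus start comes to -0.6 kcal/mol in electronic energy, and the two count as level. In free energy at 298 K the end lies at 0.1 kcal/mol against the start.

A: And the barrier?

B: The turn costs a barrier of 14.9 kcal/mol in electronic energy and a free energy barrier of 14.3 kcal/mol at 298 K (low modes treated after Grimme). The barrier is that of one initial conformer. For the barrier in electronic energy the guess came to 15.5 kcal/mol, 0.6 kcal/mol too high.

A: What was the tool trained on?

B: The potential imitates ωB97M-V in def2-TZVPD.

A: What do the atoms do along the way?

B: Before the turn C1 stands on the side of O6, and after the turn C5 does. The dihedral angle O6-C4-N2-C5 moves from about 165° before the turn to 68° at the transition state and to about -10° after the turn. The torsion O6-C4-N2-C1 is about 0° before the turn, -60° in the transition state and about 180° after the turn. At the transition state both groups on N2 lean toward O6, one on each face of the carbonyl plane. At the transition state the angle sum at N2 comes to about 340°; it is 358° before the turn and 359° after the turn.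

A: And the bonds at C4?

B: C4-N2 passes from 1.35 Å before the turn to 1.43 Å in the transition structure and to 1.35 Å after the turn. The guess for the axis at the saddle point, 1.44 Å, ended up 0.01 Å too long. Before the turn C4-O6 is 1.22 Å, at the transition state 1.21 Å, after the turn 1.22 Å. Before the turn C4-C3 is 1.53 Å, at the saddle point 1.52 Å, after the turn 1.54 Å.

A: Was anything left out?

B: Just one of the two ways over the top was calculated.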